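The forecaster had the two drawn structures, the list of bonds that change, and the question. It had no geometry and no energy from the calculation.

The structures themselves say a good deal. The reactant `C/[C:5](N)=[N:7]\[N:4]=[CH2:6]` is an open chain of four atoms, C6, N4, N7 and C5. C6 is a plain methylene end. C5 carries a methyl group and an amino group. The product `C[C:5]1(N)[N:7]=[N:4][CH2:6]1` is a four-membered ring. To get there, C5-C6 forms between the two ends of the chain. C5-N7 drops to a single bond, C6-N4 drops to a single bond, and N7-N4 rises to a double bond. All four atoms of the chain take part, and nothing leaves the molecule.

The forecaster reasoned that this is a ring closure of a conjugated chain onto itself. It expected the small ring with its nitrogen-nitrogen double bond to lie above the open chain in energy. From that it inferred that the transition state should look like the product, and so it guessed a late one. The forecaster argued that both ends would have to twist out of conjugation while the new bond was still weak, which should make the climb costly. It thought the amino group on C5 might ease matters somewhat by feeding electron density into the chain. Weighing these, the forecaster expected a barrier of the kind that a difficult closure of this type would show. For the new bond it expected a distance at the transition state beyond that of a finished single bond, yet one that would already count as bonding.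

Now to what comes out of the calculation, geometry to begin with. The reacting atoms form a ring of four atoms at the saddle point, and the path runs in one stage. The vibration that carries the molecule across has a single imaginary frequency of 651i cm-1. The optimised saddle point has C5-C6 at 2.03 Å at the transition state, and on this distance the forecast of 2.05 Å for C5-C6 was 0.02 Å too long, which counts as a hit. For reference, the closed ring has C5-C6 at 1.55 Å at the product end of the path.

How far have the bonds come at that point? A word on terms: by bond order is meant the Wiberg bond order in the IAO basis, by charge the IAO charge, at B3LYP-D3(BJ)/def2-SVP. The new bond appears as C5-C6 with a bond order of 0.51 at the transition state. The two former carbon-nitrogen double bonds appear as C5-N7 with a bond order of 1.15 and C6-N4 with a bond order of 1.29, and the link between the nitrogens as N7-N4 with a bond order of 1.65. Put as progress, C5-C6 stands at 48% of its change in bond order. Regarding where the saddle point lies along the path, the blind forecast that the transition state would be late does not hold: the saddle point is central.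

The charges on the two carbon ends can be followed as well. C5 starts with a charge of 0.29 e on C5 at the reactant end of the path and C6 with a charge of -0.14 e on C6. Where the ring is closing, the same atoms carry a charge of 0.23 e on C5 at the transition state and a charge of -0.28 e on C6.

That leaves the energies, and the convention comes with them: barriers are counted from the minimum at the reactant end of the path; unless something else is named they are given in electronic energy, in the gas phase, at ωB97M-V/def2-TZVP//B3LYP-D3(BJ)/def2-SVP. Between open chain and ring the calculation finds an 18.4 kcal/mol reaction energy in electronic energy between the minima at the two ends of the path at ωB97M-V/def2-TZVP//B3LYP-D3(BJ)/def2-SVP in the gas phase. For the climb itself three methods were tried on the same structures. One yields a barrier in electronic energy above the minimum at the reactant end of the path at B3LYP-D3(BJ)/def2-SVP in the gas phase that comes to 49.7 kcal/mol. Another yields a barrier in electronic energy above the minimum at the reactant end of the path at M06-2X/def2-TZVP//B3LYP-D3(BJ)/def2-SVP in the gas phase that comes to 49.1 kcal/mol. The reference method puts out a barrier in electronic energy above the minimum at the reactant end of the path at ωB97M-V/def2-TZVP//B3LYP-D3(BJ)/def2-SVP in the gas phase that comes to 47.0 kcal/mol. The blind forecast of 44.0 kcal/mol for the barrier in electronic energy above the minimum at the reactant end of the path at ωB97M-V/def2-TZVP//B3LYP-D3(BJ)/def2-SVP in the gas phase was 3.0 kcal/mol too low.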